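`C1CC1C[S@@H+:3][SiH2-:5]`

Look at the left-hand side of the drawing with me, and start with what sits on the reacting atoms. You have a sulfur, S3, that carries three things: a methylene carbon, the silicon Si5 and the hydrogen H3. That methylene carbon is joined to a ring, and the ring has three carbon atoms. Si5 carries two hydrogens of its own besides its bond to S3. You will also see formal charges: a plus on S3, a minus on Si5. Here is the whole reaction, with its labels: `C1CC1C[S@@H+:3][SiH2-:5]>>C1CC1C[S:3][SiH3:5]`. The step drawn here, read from left to right, is a shift of a hydrogen from sulfur to silicon in the Lewis adduct of a silylene with a single thiol molecule, the second half of the insertion into the S-H bond, computed in the gas phase.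

Now compare the two sides of the arrow, atom by atom. On the right, the former H3 stands on Si5, which has four bonds there, and S3 has two. Both formal charges are gone. That gives you the two bonds to watch: Si5-H3 forms, S3-H3 breaks. S3 and Si5 are joined on both sides of the arrow, and the ring and its methylene link are drawn alike on both sides as well. What you have to follow belongs to one hydrogen, H3, and its two neighbours.

Before we set off, you need two conventions. What follows is electronic energy at B3LYP-D3(BJ)/def2-SVP in the gas phase, with each barrier counted from the minimum at the reactant end of the path, wherever nothing else is named. Likewise, by bond order is meant the Wiberg bond order in the IAO basis, by charge the IAO charge.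

Now take the path from the reactant end, and keep your eye on Si5-H3 and S3-H3. In the calculation, at 3% of the stretch of the path in which the bonds change, the electronic energy at B3LYP-D3(BJ)/def2-SVP in the gas phase is 8.6 kcal/mol above the minimum at the reactant end of the path, with Si5-H3 at 2.26 Å (bond order 0.06), S3-H3 at 1.37 Å (0.91).

How high is the pass that H3 has to cross? The calculation gives a barrier of 15.3 kcal/mol at B3LYP-D3(BJ)/def2-SVP in the gas phase, in electronic energy, above the minimum at the reactant end of the path, and beside it stands a barrier of 18.9 kcal/mol at ωB97M-V/def2-TZVP//B3LYP-D3(BJ)/def2-SVP in the gas phase, in electronic energy, above the minimum at the reactant end of the path.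

Where does the transition state lie? The transition state is reached at 59% of the stretch of the path in which the bonds change. Judged by how far the bond changes have come at the transition state, 57% on average (under 40% early, over 60% late), the transition state is central; the per cent of the stretch says where it lies on the way, which is another measure. Along the path the bonds change in one stage.

Look once more at Si5-H3 and S3-H3, this time on the other side of the top. There, at 92% of the stretch of the path in which the bonds change, the electronic energy at B3LYP-D3(BJ)/def2-SVP in the gas phase is 9.6 kcal/mol above the minimum at the reactant end of the path, with Si5-H3 at 1.52 Å (bond order 0.84), S3-H3 at 1.96 Å (0.14). The point at 92% of that stretch is not the path's end: its energy stands 52.5 kcal/mol above the minimum at the product end of the path. The step has a reaction energy of -42.9 kcal/mol at B3LYP-D3(BJ)/def2-SVP in the gas phase, in electronic energy, between the minima at the two ends of the path.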